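`C/[C:1](=[CH:4]/[C:9](C(F)(F)F)=[O:5])[O:8][C:6](=O)c1ccccc1F>>C[C:1](/[CH:4]=[C:9](/C(F)(F)F)[O:5][C:6](=O)c1ccccc1F)=[O:8]`

`CC(C)C[C:6](=O)[O:8]/[C:1](C)=[CH:4]\[C:9](C(F)(F)F)=[O:5]>>CC(C)C[C:6](=O)[O:5]/[C:9](C(F)(F)F)=[CH:4]\[C:1](C)=[O:8]`

Read from left to right, both reactions drawn here are of one class: each is a 1,5-shift of an acyl group between the two oxygens of an enol ester of a 1,3-dicarbonyl compound.

Both reactants share one backbone, the five-atom chain of O8, C1, C4, C9 and O5. C1 carries a methyl group and is double-bonded to C4; C9 carries a trifluoromethyl group and is double-bonded to O5, as a ketone carbonyl. O8 links C1 to the acyl carbon C6, which has a carbonyl oxygen of its own. In both reactions O5-C6 forms and O8-C6 breaks. Along the chain, C1-O8 rises to a double bond, C4-C1 drops to a single bond, C9-C4 rises to a double bond and O5-C9 drops to a single bond. The one group that differs is the substituent on C6. The 2-fluorophenyl member has a benzene ring there, with fluorine on the ring carbon next to the one bonded to C6. The isobutyl member has a methylene group bonded to C6, and that methylene leads on to a carbon with two methyl groups. This group sits directly on C6, an atom that exchanges one oxygen partner for another. Each product is an isomer of its reactant: an enol ester in which O5 links C9 to C6 and C1 belongs to a methyl ketone.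

The barriers are told in electronic energy, in the gas phase; for either member a barrier is the height above the reactant at its lowest located minimum; gaps of 1.0 kcal/mol or less are left uncalled; no structure is optimised anew for either level: the geometries are those of B3LYP-D3(BJ)/def2-SVP.

At B3LYP-D3(BJ)/def2-SVP one finds a barrier of 13.8 kcal/mol for the 2-fluorophenyl member and of 13.2 kcal/mol for the isobutyl member: 0.6 kcal/mol apart, and so too close to call.

At B3LYP-D3(BJ)/def2-TZVP the calculation gives 14.6 kcal/mol for the 2-fluorophenyl member and 13.5 kcal/mol for the isobutyl member: the two lie 1.1 kcal/mol apart, and the isobutyl member has the lower barrier.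

Set against B3LYP-D3(BJ)/def2-SVP, B3LYP-D3(BJ)/def2-TZVP moves the 2-fluorophenyl member's barrier by +0.8 kcal/mol and the isobutyl member's by +0.3 kcal/mol; the gap between the two, counted as the isobutyl member's barrier less the 2-fluorophenyl member's, changes from -0.6 kcal/mol to -1.1 kcal/mol, by 0.5 kcal/mol.

Across 311 counted pairs of 235 reactions in this class, a single barrier moves by a median of 0.3 kcal/mol, the gap of a pair by a median of 0.3 kcal/mol, signs left aside; eight of ten gaps keep within 0.7 kcal/mol; the order that is called at B3LYP-D3(BJ)/def2-SVP, in 175 pairs, stands at B3LYP-D3(BJ)/def2-TZVP in 144, is turned round in none and is too close to call in 31; this pair is among those counted.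

For a further pair of this class, what the gap is at B3LYP-D3(BJ)/def2-SVP serves as the estimate at B3LYP-D3(BJ)/def2-TZVP, and 0.7 kcal/mol is what eight of ten keep within; against a gap's 0.3 kcal/mol, a barrier's own median move is 0.3 kcal/mol: no more; none of these numbers says how accurate either level is.

For this pair the gap's move is 0.5 kcal/mol: within the 0.7 kcal/mol of eight in ten; at B3LYP-D3(BJ)/def2-SVP the two are too close to call; at B3LYP-D3(BJ)/def2-TZVP the isobutyl member has the lower barrier.

How often such an estimate holds was counted on some computed cases of the class; for further cases it may hold less often.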